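Here is the step in full: `[Rh+2:6]<-1<-2<-3<-4([O:3]C(C(C)(C)C)=[O:1])(<-[cH-]5[cH]1[cH]2[cH]3[cH]45)<-[n:4]1c(nc(C(F)(F)F)nc1-c1[cH:5]cc(N(C)C)cc1)C(F)(F)F>>[Rh+2:6]<-1<-2<-3<-4<-5(<-[O:3]=C([OH:1])C(C)(C)C)([c:5]6cc(N(C)C)ccc6-c6nc(nc([n:4]65)C(F)(F)F)C(F)(F)F)<-[cH]5[cH]4[cH]3[cH]2[cH-]15`. I start at the dimethylamino end, go across the benzene ring to the carbon opposite, and step onto a triazine ring carrying two trifluoromethyl groups. From there, N4 of the triazine leads to the metal, Rh6. Arrows mark atoms through which ligands lend electrons to the metal, and arrows from neighbouring carbons stand for one side-on hold. At the start Rh6 holds cyclopentadienyl and pivalate. What happens here is a carbon-hydrogen cleavage at rhodium in which a bound carboxylate takes the hydrogen. In the drawing Rh6-C5 and H5-O1 form while C5-H5 breaks. A neural network potential named OrbMol v2 provided both energies and geometries.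

The aryl carbon C5 sits beside the link between the rings, and the new metal bond completes a ring through N4, the triazine carbon, the aryl ipso carbon and C5. The drawing leaves a few things open. Where is C5 before anything happens? At the start C5 is within reach of Rh6, a contact that is not drawn. How does the metal take hold of it along the path? Rh6-C5 moves from 2.51 Å in the first minimum to 2.23 Å at the saddle point and to 2.01 Å in the second minimum. What happens to the hydrogen on its way across? In the first minimum C5-H5 is 1.08 Å, at the transition state 1.27 Å. H5-O1 goes from 1.44 Å at the saddle point to 0.98 Å in the second minimum. The angle C5-H5-O1 measures 157° at the saddle point. Does O3 stay on the metal while O1 takes the hydrogen? Rh6-O3 measures 2.05 Å at the saddle point, against 2.02 Å in the first minimum and 2.13 Å in the second minimum. What about the geometry around the metal? At the transition state the angle N4-Rh6-C5 is 79°, in the second minimum 79°. The angle O3-Rh6-C5 is 101° at the saddle point.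

Now for the bookkeeping before the energies. The system is a cation with one charge, treated without a counterion. OrbMol v2 approximates ωB97M-V/def2-TZVPD; a small network taught at that level on similar steps corrected its electronic energies. Electronic energies hold no zero-point energy, and a hydrogen moves in this step. The barrier is counted from the form with a free carboxylate arm, not from the chelate. The scale is gas-phase electronic energy, from the first minimum. The path crosses a saddle point 5.9 kcal/mol above the start. One initial conformer underlies the barrier. The step ends 20.6 kcal/mol below its start. Going backwards, the second minimum faces a return barrier of 26.5 kcal/mol. The other steps of the cycle were not computed.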